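Start with what is drawn. The first molecule, `N[C:4](=[O:3])O`, has a carbonyl carbon, C4, that carries an amino group, a hydroxyl group and the doubly bonded oxygen O3. The second, `C#[C:1][C:8](=O)[OH:5]`, is a carboxylic acid whose carboxyl carbon C8 sits directly on the alkyne carbon C1; its acidic hydrogen H5 is bound to O5. The products are `C#[C:1][C:4](N)(O)[OH:3]` and `O=[C:8]=[O:5]`. To get there, C4-C1 forms and O3-H5 forms, while C8-C1 breaks and O5-H5 breaks. In the drawings C4-O3 drops to a single bond and C8-O5 rises to a double bond. The six atoms C1, C8, O5, H5, O3 and C4 make up the ring of reacting atoms at the transition state.

What would one expect from the structures alone? The forecaster reasoned that cutting off the carboxyl carbon would leave an anion-like alkyne end. It thought that C4 would be a poor place to receive that carbon, since the amino and hydroxyl groups should feed electrons into the carbonyl. The forecaster judged that the proton would help only a little, and that nothing else would steady the charge, so the barrier should be a costly one. The forecaster also expected the light hydrogen to reach O3 while the bond from C1 to C8 was still stretching. It reasoned that the heavy-atom changes would be the expensive part, so the transition state should come late. From that gap between proton and carbon events the forecaster concluded that the path would run in two stages over a single transition state.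

Now the path itself, with two conventions stated beforehand. For the energies, unless something else is named, an energy here is an electronic energy at B3LYP-D3(BJ)/def2-SVP in the gas phase, and a barrier is counted from the complex of the two partners. For the bonding, the charges are IAO charges and the bond orders are of Wiberg's kind, in the IAO basis.

The place to look at the reactant end is the proton between the two oxygens and the gap between the two carbons that have to meet: at 1% of the stretch of the path in which the bonds change the electronic energy at B3LYP-D3(BJ)/def2-SVP in the gas phase is 12.1 kcal/mol above the complex of the two partners, with C4-C1 at 2.62 Å (bond order 0.02), O3-H5 at 1.50 Å (0.19), C8-C1 at 1.56 Å (0.94), O5-H5 at 1.01 Å (0.67).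

Where is the top of the profile? The calculation locates it: the transition state comes at 55% of the stretch of the path in which the bonds change. The climb to it comes out as a 54.7 kcal/mol barrier in electronic energy above the complex of the two partners at B3LYP-D3(BJ)/def2-SVP in the gas phase. A single-point check on the same geometry gives a 56.8 kcal/mol barrier in electronic energy above the complex of the two partners at ωB97M-V/def2-TZVP//B3LYP-D3(BJ)/def2-SVP in the gas phase. On the height, the blind forecast of 44.0 kcal/mol for the barrier in electronic energy above the complex of the two partners at B3LYP-D3(BJ)/def2-SVP in the gas phase was 10.7 kcal/mol too low. Regarding its place on the path, the blind forecast that the transition state would be late holds: judged by how far the bond changes have come, the transition state is late.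

Do the bonds change as a group or in turn? For the proton and the new carbon-carbon bond the answer is clear: along the path C4-C1 lags behind O3-H5. The two bonds to hydrogen can be taken as a pair, and along the path O5-H5 and O3-H5 change together. Between the proton's arrival and the loss of the carboxyl carbon, the blind forecast that O3-H5 would change before C8-C1 along the path stays open: the calculation does not settle it. The forecast that the path would run in two stages does not hold: the path runs in one stage.

What remains is the product end, where the thing to check is how close C1 has come to C4 and how far the departing fragment has moved away: at 97% of the stretch of the path in which the bonds change the electronic energy at B3LYP-D3(BJ)/def2-SVP in the gas phase is 34.1 kcal/mol above the complex of the two partners, with C4-C1 at 1.67 Å (bond order 0.85), O3-H5 at 0.97 Å (0.80), C8-C1 at 2.60 Å (0.03), O5-H5 at 1.77 Å (0.06).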